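`CC[C:4]1=[CH:3][CH:5]=[CH:8][C:2](C)(C)[S:6]1`

Two methyl groups on C2, an ethyl group on C4, and S6 bonded to both of those carbons: `CC[C:4]1=[CH:3][CH:5]=[CH:8][C:2](C)(C)[S:6]1>>CC[C:4](/[CH:3]=[CH:5]\[CH:8]=[C:2](C)C)=[S:6]`. As drawn, from left to right, this step is a six-electron ring opening of a 2H-thiopyran, in which the bond from sulfur to the saturated ring carbon breaks, to an open-chain thiocarbonyl compound with a cis middle double bond.

The reactant's ring has six atoms: S6, C2, C8, C5, C3 and C4, with C4 closing back on S6. C2 carries no hydrogen: its four bonds go to S6, C8 and the two methyl carbons. C4 carries no hydrogen either, and holds the ethyl group, S6 and its double bond to C3. C8-C5 is the ring's other double bond, and C3, C5 and C8 each bear one hydrogen. The two ring double bonds are joined through C5-C3. S6-C2 breaks. S6-C4 rises to a double bond, C2-C8 rises to a double bond and C5-C3 rises to a double bond. C3-C4 drops to a single bond and C8-C5 drops to a single bond. New in the product: the ring is gone, S6 is a thiocarbonyl sulfur bonded to C4 alone, and C2 is the end of a carbon-carbon double bond, bearing its two methyl groups.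

The two barriers are taken from the reactant at its lowest located minimum; one level serves throughout, B3LYP-D3(BJ)/def2-SVP, for geometries and harmonic frequencies too; free energies are for an ideal gas at 1 atm, 298.15 K; in this class one molecule passes through the saddle point. To reach a free energy of activation the electronic barrier is corrected for zero-point energy, for thermal enthalpy and, through minus the temperature times its change, for entropy. A barrier of 22.4 kcal/mol in free energy stands beside this step's electronic barrier of 24.1 kcal/mol: the correction is -1.7 kcal/mol. Taken alone the entropy term amounts to -0.5 kcal/mol; with one molecule, translation is kept and rotation nearly so, and what changes is vibration. Four in five of 290 counted steps of the class show a correction from -2.0 kcal/mol to -1.2 kcal/mol, median -1.6 kcal/mol; this step's correction lies inside that range. An estimate for a further step of the class: its electronic barrier with 1.6 kcal/mol taken off, give or take 0.4 kcal/mol; at least four counted steps in five bear that out. Here: 22.5 kcal/mol with the median correction, 22.4 kcal/mol by the calculation: 0.1 kcal/mol apart, inside the margin. This step's electronic barrier is better taken from ωB97M-V/def2-TZVP, which on the same geometries gives 32.0 kcal/mol.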